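`COC(=O)c1ccc([CH2:4][CH2:5][Se@:3](C)=[O:2])cc1`

The bonds to be made and broken, H4-O2, H4-C4 and C5-Se3, are those between the named atoms of `COC(=O)c1ccc([CH2:4][CH2:5][Se@:3](C)=[O:2])cc1>>COC(=O)c1ccc([CH:4]=[CH2:5])cc1.C[Se:3][OH:2]`. The step drawn here, read from left to right, is a selenoxide syn elimination. The reactant `COC(=O)c1ccc([CH2:4][CH2:5][Se@:3](C)=[O:2])cc1` is built on a benzene ring, a ring of six carbons, that carries two substituents in para positions. One is a methyl ester, attached through its carbonyl carbon; none of its atoms is labelled, and it passes through the step unchanged. The other is a two-carbon chain. C4 is the benzylic carbon, bonded to the ring and to C5, and it bears two hydrogens, of which H4 is the one that moves. C5 is a methylene carbon bonded to C4 and to Se3. Se3 carries three groups as drawn: C5, an unlabelled methyl group and O2, to which it is double-bonded. The structure is drawn with a defined configuration at Se3. The reacting atoms make up a chain, H4, C4, C5, Se3, O2, with H4 and O2 at its two ends. H4-C4 breaks and H4-O2 forms, which moves H4 from carbon to oxygen. C5-Se3 breaks, so two bonds are lost and one is new, and C4-C5 rises to a double bond while Se3-O2 drops to a single bond. Two products result. In `[CH2:5]=[CH:4]c1ccc(C(=O)OC)cc1` the new carbon-carbon double bond stands on the ring, with one hydrogen on C4 and two on C5. In `C[Se:3][OH:2]` Se3 bears the methyl group and O2, and O2 bears the former H4. Both barriers are electronic energies in the gas phase, counted from the reactant at its lowest located minimum, on geometries from B3LYP-D3(BJ)/def2-SVP. From B3LYP-D3(BJ)/def2-SVP to ωB97M-V/def2-TZVP this step's barrier goes from 17.7 kcal/mol to 24.0 kcal/mol: by +6.3 kcal/mol. In its class, 57 steps computed alike, the same change comes to +7.7 kcal/mol in the median and to between +6.2 kcal/mol and +8.8 kcal/mol in eight of ten: this step lies inside that span. A next step of this class computed alike: its barrier at B3LYP-D3(BJ)/def2-SVP plus the class's median, give or take 1.5 kcal/mol, is what to expect at ωB97M-V/def2-TZVP: it held in eight of ten or more of these steps. For this step too the sum came within the allowance: 25.4 kcal/mol, 1.4 kcal/mol from its barrier at ωB97M-V/def2-TZVP; without the median added the miss is 6.3 kcal/mol; this step is itself among the 57 steps counted.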